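`C[C:2]1=[C:7](C(F)F)[CH2:3][N:9]=[N:1][CH2:6]1`

Let us start with the ring on the board. It has six atoms: N1 and N9 joined by a double bond, C3 on N9, C6 on N1, and C2 and C7 joined by a double bond on the far side. C3 and C6 are plain methylene carbons, and they carry the two carbon-nitrogen bonds that matter here. The substituents stand one atom along from those methylene carbons: C7 is bonded to C3 and carries the difluoromethyl group, and C2 is bonded to C6 and carries the methyl group. Each nitrogen bears nothing but its ring neighbours.

We write the step down in full: `C[C:2]1=[C:7](C(F)F)[CH2:3][N:9]=[N:1][CH2:6]1>>C[C:2]([C:7](C(F)F)=[CH2:3])=[CH2:6].[N:9]#[N:1]`.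

As drawn, from left to right, this step is a retro-Diels-Alder loss of dinitrogen from a 3,6-dihydropyridazine to a diene.

Now we walk through the bonds. C3-N9 breaks, and C6-N1 breaks. C3-C7 rises to a double bond, and C2-C6 rises to a double bond. C7-C2 drops to a single bond. N1-N9 ends as the triple bond of dinitrogen. In the open chain, C3 and C6 are methylene ends, and the methyl and difluoromethyl groups stay on C2 and C7.

That leaves us with questions of energy. How high is the saddle point for all this bond change? How far does that number differ from one level to another? And what reaction energy stands beside it at each level?

The saddle point and the minima on both sides are optimised at B3LYP-D3(BJ)/def2-SVP. Every other level is a single point on those geometries.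

The level is B3LYP-D3(BJ)/def2-SVP in the gas phase and the energies are given in electronic energy, unless something else is named; a barrier is counted from the reactant at its lowest located minimum.

Now the barrier, level by level, taking one functional after another and one basis set after another.

With the saddle point and the minima on both sides kept as optimised at B3LYP-D3(BJ)/def2-SVP, the barrier in electronic energy above the reactant at its lowest located minimum in the gas phase comes to 11.8 kcal/mol at B3LYP-D3(BJ)/def2-SVP, 10.8 kcal/mol at B3LYP-D3(BJ)/6-31G(d), 10.8 kcal/mol at B3LYP-D3(BJ)/def2-TZVP, 13.7 kcal/mol at M06-2X/6-311+G(d,p), 13.9 kcal/mol at M06-2X/6-31G(d) and 16.2 kcal/mol at PBE0-D3(BJ)/def2-SVP.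

Next come the two sides as separate molecules, the open chain and dinitrogen on the right, the ring on the left. We begin with a reaction energy in electronic energy between the separate, relaxed molecules of the two sides at B3LYP-D3(BJ)/def2-SVP in the gas phase that comes to -29.4 kcal/mol. Beside it we write a reaction energy in electronic energy between the separate, relaxed molecules of the two sides at B3LYP-D3(BJ)/6-31G(d)//B3LYP-D3(BJ)/def2-SVP in the gas phase that comes to -28.4 kcal/mol. The next line holds a reaction energy in electronic energy between the separate, relaxed molecules of the two sides at B3LYP-D3(BJ)/def2-TZVP//B3LYP-D3(BJ)/def2-SVP in the gas phase that comes to -34.9 kcal/mol. After that we note a reaction energy in electronic energy between the separate, relaxed molecules of the two sides at M06-2X/6-31G(d)//B3LYP-D3(BJ)/def2-SVP in the gas phase that comes to -30.8 kcal/mol. Then comes a reaction energy in electronic energy between the separate, relaxed molecules of the two sides at M06-2X/6-311+G(d,p)//B3LYP-D3(BJ)/def2-SVP in the gas phase that comes to -34.9 kcal/mol. The list closes with a reaction energy in electronic energy between the separate, relaxed molecules of the two sides at PBE0-D3(BJ)/def2-SVP//B3LYP-D3(BJ)/def2-SVP in the gas phase that comes to -21.2 kcal/mol.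

Now we return to the barrier and set each level against the geometry's own, in the same order of levels.

Going from B3LYP-D3(BJ)/def2-SVP to B3LYP-D3(BJ)/6-31G(d)//B3LYP-D3(BJ)/def2-SVP, in electronic energy in the gas phase, moves the barrier, counted from the reactant at its lowest located minimum, by 1.0 kcal/mol, which counts as about the same. In the same way we note that going from B3LYP-D3(BJ)/def2-SVP to B3LYP-D3(BJ)/def2-TZVP//B3LYP-D3(BJ)/def2-SVP, in electronic energy in the gas phase, moves the barrier, counted from the reactant at its lowest located minimum, by 1.0 kcal/mol, which counts as about the same. On the next line, going from B3LYP-D3(BJ)/def2-SVP to M06-2X/6-31G(d)//B3LYP-D3(BJ)/def2-SVP, in electronic energy in the gas phase, raises the barrier, counted from the reactant at its lowest located minimum, by 2.0 kcal/mol. We add that going from B3LYP-D3(BJ)/def2-SVP to M06-2X/6-311+G(d,p)//B3LYP-D3(BJ)/def2-SVP, in electronic energy in the gas phase, raises the barrier, counted from the reactant at its lowest located minimum, by 1.9 kcal/mol. Finally, going from B3LYP-D3(BJ)/def2-SVP to PBE0-D3(BJ)/def2-SVP//B3LYP-D3(BJ)/def2-SVP, in electronic energy in the gas phase, raises the barrier, counted from the reactant at its lowest located minimum, by 4.3 kcal/mol.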